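`CC(C)(C)/[CH:4]=[CH:6]\[CH2:8][N:1]=[N+:3]=[N-:9]>>CC(C)(C)[C@H:4]([CH:6]=[CH2:8])[N:9]=[N+:3]=[N-:1]`

`C[Si](C)(C)C/[CH:4]=[CH:6]\[CH2:8][N:1]=[N+:3]=[N-:9]>>C[Si](C)(C)C[C@@H:4]([CH:6]=[CH2:8])[N:9]=[N+:3]=[N-:1]`

The pair shown is made of two reactions of a single class: from left to right as drawn, a [3,3]-sigmatropic shift of an allylic azide (Winstein rearrangement) each time.

Both reactions share one three-carbon chain, C4, C6 and C8, and one azide, with the nitrogens N1, N3 and N9. The same bonds change in each. On the left-hand side, C4 and C6 are doubly bonded, C8 is a methylene carbon next to C6, and the azide is attached to C8 through N1, with N9 at its free end. On the right-hand side, C6 and C8 are doubly bonded, with C8 as the terminal carbon, and the azide is attached to C4 through N9, with N1 at its free end. The right-hand side has the N9-C4 bond, which the left-hand side lacks, and the N1-C8 bond is gone. C8-C6 rises to a double bond, and C6-C4 drops to a single bond. The one changed group is the substituent on C4: tert-butyl in the tert-butyl member, (trimethylsilyl)methyl in the (trimethylsilyl)methyl member. On each side it sits directly on C4, an atom whose bonds change, and two bonds from C8. In the (trimethylsilyl)methyl member, a methylene carbon is the atom attached to C4, and the silicon stands one atom further off.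

Which member has the lower, that is the more negative, reaction energy is said only for differences above 1.0 kcal/mol; either member's reaction energy is a difference between the reactant and the product, each at its lowest located minimum: right-hand side less left-hand side; in the solvent model no structure is relaxed again: reactants and products stand as optimised in the gas phase; neither the kind of energy nor the level changes: each number is an electronic reaction energy at B3LYP-D3(BJ)/def2-SVP. For the reaction energy in the gas phase the calculation returns -3.2 kcal/mol for the tert-butyl member and 1.8 kcal/mol for the (trimethylsilyl)methyl member, so that the tert-butyl member lies 5.0 kcal/mol lower. The reaction energies in a conductor-like polarizable continuum model of toluene are -3.0 kcal/mol (the tert-butyl member) and 1.8 kcal/mol (the (trimethylsilyl)methyl member), so that the tert-butyl member lies 4.8 kcal/mol lower. On paper, the (trimethylsilyl)methyl member's reaction forwards and the tert-butyl member's backwards add up to an exchange, whose energy is the (trimethylsilyl)methyl member's reaction energy less the tert-butyl member's. From the gas phase to the conductor-like model of toluene, +0.2 kcal/mol is the shift of the tert-butyl member's reaction energy and 0.0 kcal/mol that of the (trimethylsilyl)methyl member's; the difference reads +5.0 kcal/mol in the gas phase and +4.8 kcal/mol in the conductor-like model of toluene and so changes by 0.2 kcal/mol. Within the class (71 counted pairs from 50 reactions), one reaction energy shifts by 0.4 kcal/mol and a pair's difference by 0.4 kcal/mol (median sizes); in eight pairs out of ten the difference changes by 0.8 kcal/mol at most; of 51 pairs with a lower member in the gas phase, that member is still the lower in the conductor-like model of toluene in 49, the other one in none, and the call is too close in 2; this pair was itself counted. For a pair of the class that was not counted, the difference in the conductor-like model of toluene can be put equal to the one in the gas phase, a rule that is off by 0.8 kcal/mol or less eight times out of ten; the ranking is kept in 49 of 51 ranked pairs; in this class one reaction energy alone shifts no more than a difference changes: 0.4 kcal/mol against 0.4 kcal/mol in the median; what is measured is the change of medium, not the error of the continuum model. Held against that rule, this pair's difference changes by 0.2 kcal/mol, within the rule's 0.8 kcal/mol; in the gas phase as in the conductor-like model of toluene, the lower reaction energy belongs to the tert-butyl member.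

How often such an estimate holds was counted on some computed cases of the class; for further cases it may hold less often.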